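The ring in which the bonds change holds six atoms, and the drawn reaction carries their labels: `C[C:8](=[O:1])/[CH:7]=[CH:6]/Cl.c1coc([CH:9]=[CH2:4])c1>>C[C:8]1=[CH:7][C@H:6](Cl)[C@H:9](c2ccco2)[CH2:4][O:1]1`. The step drawn here, read from left to right, is a hetero-Diels-Alder reaction of a heterodiene with an alkene.

The heterodiene `C[C:8](=[O:1])/[CH:7]=[CH:6]/Cl` supplies four of the ring atoms: O1, double-bonded to C8; C8, which bears a methyl group and is joined by a single bond to C7; C7, double-bonded to C6; and C6, which bears the chlorine. The alkene `[CH2:4]=[CH:9]c1ccco1` supplies the other two: C9, which bears the furan ring, and C4, the methylene end, double-bonded to C9. Two bonds form, C6-C9 and O1-C4, and they close the ring. C7-C8 rises to a double bond. C6-C7, C8-O1 and C9-C4 each drop to a single bond. In the product `C[C:8]1=[CH:7][C@H:6](Cl)[C@H:9](c2ccco2)[CH2:4][O:1]1`, the six-membered ring contains O1 and a double bond between C7 and C8; the methyl group stays on C8, the chlorine on C6 and the furan ring on C9. The calculation has the six reacting atoms in an endo transition state.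

Unless something else is named, barriers are counted from the complex of the two partners and given in electronic energy, in the gas phase, at B3LYP-D3(BJ)/def2-SVP. By bond order is meant the Wiberg bond order in the IAO basis. How far apart do C6 and C9 stand, and O1 and C4, on the way up to the transition state? At 25% of the stretch of the path in which the bonds change, the electronic energy at B3LYP-D3(BJ)/def2-SVP in the gas phase is 17.4 kcal/mol above the complex of the two partners, with C6-C9 at 2.45 Å (bond order 0.11), O1-C4 at 2.18 Å (0.15).

Where does the transition state lie? The transition state lies at 53% of the stretch of the path in which the bonds change. How high is the barrier at that point? The calculation gives a barrier that comes to 25.7 kcal/mol in electronic energy above the complex of the two partners at B3LYP-D3(BJ)/def2-SVP in the gas phase. Right beside it stands a barrier that comes to 30.5 kcal/mol in electronic energy above the complex of the two partners at ωB97M-V/def2-TZVP//B3LYP-D3(BJ)/def2-SVP in the gas phase.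

Is this transition state early or late? Early or late is judged here by the bond orders: on average the two forming bonds have come 44% of their way at the transition state (early under 40%, late over 60%), which makes it central; the place on the way, in per cent of the stretch, is a second measure. Along the path the bonds change in one stage.

What do the same two pairs of atoms, C6 with C9 and O1 with C4, show beyond the transition state? At 73% of the stretch of the path in which the bonds change, the electronic energy at B3LYP-D3(BJ)/def2-SVP in the gas phase is 17.3 kcal/mol above the complex of the two partners, with C6-C9 at 1.95 Å (bond order 0.69), O1-C4 at 1.71 Å (0.74).

The path goes on beyond the point at 73% of that stretch: the energy there is still 34.2 kcal/mol above the minimum at the product end of the path. The calculation gives a reaction energy of -16.9 kcal/mol in electronic energy between the minima at the two ends of the path at B3LYP-D3(BJ)/def2-SVP in the gas phase.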